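Let us start with what is drawn on the board, `c1cc(/[CH:6]=[CH:7]/[CH2:9][O:4][CH:5]=[CH2:8])co1`. A furan ring hangs by a ring carbon on C6. C6 is doubly bonded to C7, C7 carries the methylene C9, and C9 is bonded to the ether oxygen O4. On the other side of O4 sits a vinyl group, C5 and its terminal methylene C8. Neither C5 nor C8 carries anything but hydrogen. In the product, `c1cc([C@H:6]([CH2:8][CH:5]=[O:4])[CH:7]=[CH2:9])co1`, the furan is still on C6, and C6 has become a stereocentre. The bookkeeping is simple: C8-C6 forms, and O4-C9 breaks. C5-O4 rises to a double bond and gives the aldehyde, C9-C7 rises to a double bond and gives the terminal vinyl group. C8-C5 drops to a single bond, and C7-C6 drops to a single bond. The reacting atoms form a ring of six at the transition state, in the chair shape.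

What would somebody say who has only these drawings? The forecaster reasoned that the furan ring on C6 could stabilise partial radical or cationic character there. It reasoned that this conjugating group should bring the barrier below that of the bare parent ether. The forecaster thought that the vinyl end has no donor on C5 or C8, and it expected the carbon-oxygen bond to stretch while the carbon-carbon bond would still be long. The saddle point was expected to be central. The whole shift was expected to run in a single stage.

Now we walk the path, and two conventions go on the board beforehand. On the energies: unless something else is named, an energy here is an electronic energy at B3LYP-D3(BJ)/def2-SVP in the gas phase, and a barrier is counted from the minimum at the reactant end of the path. On the bonds: bond orders are Wiberg bond orders in the IAO basis.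

We look at the two ends of the six-atom ring near the start of the stretch, the gap between C8 and C6 and the ether bond at C9. 4% into the stretch of the path in which the bonds change, the electronic energy at B3LYP-D3(BJ)/def2-SVP in the gas phase stands at 12.7 kcal/mol above the minimum at the reactant end of the path; C8-C6 is 2.68 Å long (bond order 0.04), O4-C9 is 1.51 Å long (0.85).

Where is the top of the climb? The calculation locates it for us: the transition state lies at 41% of the stretch of the path in which the bonds change. Its height comes out as a barrier of 26.5 kcal/mol in electronic energy above the minimum at the reactant end of the path at B3LYP-D3(BJ)/def2-SVP in the gas phase. On the same geometries, the second functional gives a barrier of 32.3 kcal/mol in electronic energy above the minimum at the reactant end of the path at ωB97M-V/def2-TZVP//B3LYP-D3(BJ)/def2-SVP in the gas phase. Against the number written down beforehand, the blind forecast of 24.0 kcal/mol for the barrier in electronic energy above the minimum at the reactant end of the path at B3LYP-D3(BJ)/def2-SVP in the gas phase came out 2.5 kcal/mol too low. The blind forecast that the transition state would be central holds: judged by how far the bond changes have come, the transition state is central.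

How do the two bonds share the work? We have a marker for each of them. O4-C9 reaches half of its change at 34% of the stretch of the path in which the bonds change, and C8-C6 reaches half of its change at 58% of that stretch. As for the sequence, the blind forecast that O4-C9 would change before C8-C6 along the path holds: along the path O4-C9 changes before C8-C6.

Beyond the saddle point we look at the same two distances once again, on the product side. 74% into the stretch of the path in which the bonds change, the electronic energy at B3LYP-D3(BJ)/def2-SVP in the gas phase stands at 15.7 kcal/mol above the minimum at the reactant end of the path; C8-C6 is 1.99 Å long (bond order 0.68), O4-C9 is 2.33 Å long (0.09).

That leaves the shape of the profile as a whole: the blind forecast that the path would run in one stage holds: the path runs in one stage.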